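Student: Here is my reaction, `C[C@H:8]([CH3:1])[S@:9](c1ccc(OC(F)(F)F)cc1)=[O:3]>>C[CH:8]=[CH2:1].FC(F)(F)Oc1ccc([S:9][OH:3])cc1`: how high is its barrier, and what does its transition state look like?

Tutor: The forecaster pictured one cyclic event, with no intermediate on the way. It worked from the structures alone, so let us read them in the same spirit. S9 carries O3, the aryl ring and C8. C8 carries a methyl group and the methyl carbon C1, and H1 sits on C1. The aryl ring bears a trifluoromethoxy group para to sulfur. On the right of the arrow stand an alkene and an aryl sulfenic acid. H1-O3 forms, H1-C1 breaks and C8-S9 breaks, while C1-C8 gains double-bond character and S9-O3 drops from a double to a single bond.

The step drawn here, read from left to right, is a sulfoxide syn elimination.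

The forecaster reasoned that the barrier would come from two costs: stretching the carbon-sulfur bond and moving the hydrogen. It expected the secondary carbon C8 to help by weakening the carbon-sulfur bond and by stabilizing the developing alkene. It thought the primary hydrogens on C1 would carry the usual cost of transfer. The para substituent should make O3 less basic, and the forecaster judged that remote effect to be small. The forecaster concluded that the barrier would be ordinary for a simple alkyl group on sulfur.

For the geometry, the forecaster expected C8-S9 to be strongly stretched at the transition state but still a long partial bond. It expected H1 to stand roughly midway between C1 and O3, with H1-C1 clearly lengthened. It reasoned that the whole step would cost energy, and it argued that this should shift the transition state toward the products. The cyclic character should keep that shift from going far, and the forecaster concluded that the transition state would be central.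

Now let us turn to the calculation. What follows is electronic energy at ωB97M-V/def2-TZVP on geometries from B3LYP-D3(BJ)/def2-SVP in the gas phase wherever nothing else is named, with each barrier counted from the minimum at the reactant end of the path. For the step as a whole there is a reaction energy in electronic energy between the minima at the two ends of the path at ωB97M-V/def2-TZVP//B3LYP-D3(BJ)/def2-SVP in the gas phase that comes to 12.5 kcal/mol. For the climb, your first question, the calculation gives a 34.9 kcal/mol barrier in electronic energy above the minimum at the reactant end of the path at ωB97M-V/def2-TZVP//B3LYP-D3(BJ)/def2-SVP in the gas phase. The blind forecast of 29.0 kcal/mol for the barrier in electronic energy above the minimum at the reactant end of the path at ωB97M-V/def2-TZVP//B3LYP-D3(BJ)/def2-SVP in the gas phase lies 5.9 kcal/mol under the calculated value.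

Now the bonds themselves, where bond orders are Wiberg bond orders in the IAO basis and charges are IAO charges, at B3LYP-D3(BJ)/def2-SVP. Take the bond that holds the hydrogen on carbon. The optimised reactant has an H1-C1 distance of 1.10 Å at the reactant end of the path, and the saddle point has an H1-C1 distance of 1.32 Å at the transition state. The forecast of 1.35 Å for H1-C1 is 0.03 Å longer than the calculated value and counts as a hit.

On the oxygen side of the hydrogen, the saddle point shows an H1-O3 distance of 1.30 Å, to be set beside an H1-O3 distance of 0.98 Å at the product end of the path.

The carbon-sulfur bond starts from a C8-S9 distance of 1.88 Å at the reactant end of the path and reaches a C8-S9 distance of 2.49 Å at the transition state. The forecast of 2.35 Å for C8-S9 is 0.14 Å shorter than the calculated value and counts as a hit.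

What motion carries the molecule across the saddle point? The computed structure has a single imaginary frequency of 1019i cm-1. H1-O3 makes up 53% of the stretching of the three forming and breaking bonds in the imaginary mode, and H1-C1 makes up 46% of the stretching of the three forming and breaking bonds in the imaginary mode. C8-S9 makes up 1% of the stretching of the three forming and breaking bonds in the imaginary mode.

The charges on the heavy atoms of the cleaving unit tell their own part. Sulfur starts with a charge of 1.03 e on S9 at the reactant end of the path and then carries a charge of 0.63 e on S9 at the transition state. Oxygen starts with a charge of -0.88 e on O3 at the reactant end of the path and then carries a charge of -0.69 e on O3 at the transition state. At the carbon that leaves sulfur, the calculation has a charge of -0.20 e on C8 at the reactant end of the path and then a charge of -0.06 e on C8 at the transition state.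

Your second question comes down to bonding at the saddle point. The three bonds drawn as forming or breaking carry a bond order of 0.39 for H1-O3, a bond order of 0.49 for H1-C1 and a bond order of 0.34 for C8-S9. The bond order of H1-C1 at the transition state, 0.49, is larger than that of C8-S9, 0.34. The carbon-carbon bond of the coming alkene carries a bond order of 1.38 for C1-C8 at the transition state.

Set against their own start and finish, the bonds stand like this: H1-O3 stands at 48% of its change in bond order, and H1-C1 stands at 50% of its change in bond order. C8-S9 stands at 59% of its change in bond order. At the transition state, H1-C1 and H1-O3 are about equally far along. Along the path H1-C1 and H1-O3 change together. Along the path the bonds change in one stage. The three forming and breaking bonds have made 52% of their change in bond order on average at the transition state, with a synchronicity of 0.94 at the transition state.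

On the look of the saddle point as a whole: the blind forecast that the transition state would be central holds: this is a central transition state.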